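Step notes, from the drawing: `c1csc([C:6]#[N+:1][O-:3])c1.C[C:7](C)=[CH:2]Br>>C[C:7]1(C)[O:3][N:1]=[C:6](c2cccs2)[C@H:2]1Br`. C6 carries the thiophene ring and is drawn triple-bonded to N1, which holds O3 with its formal negative charge. In the other molecule C7 carries two methyl groups, C2 carries the bromine and one hydrogen, and a double bond joins the two. Partner A is `[O-:3][N+:1]#[C:6]c1cccs1`, which bears N1, O3 and C6, and partner B is `C[C:7](C)=[CH:2]Br`, which bears C2 and C7. As drawn, from left to right, this step is a 1,3-dipolar cycloaddition of a nitrile oxide to an alkene.

Two bonds form, C6-C2 and O3-C7. The new C6-C2 bond links the carbon with the thiophene ring to the carbon with the bromine, and the new O3-C7 bond ends on the carbon with the two methyl groups. C2-C7 drops to a single bond. C6-N1 is drawn triple on the left and double on the right. The product is drawn with a five-membered ring.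

Open points: how long are the new contacts at the saddle point, how far has each bond come, and where does that structure lie on the path? The optimised structure has C6-C2 at 2.20 Å and O3-C7 at 2.29 Å at the transition state. For scale, the product has a C6-C2 distance of 1.50 Å at the product end of the path and an O3-C7 distance of 1.46 Å.

How far along in electronic terms? The charges are IAO charges and the bond orders are of Wiberg's kind, in the IAO basis, at B3LYP-D3(BJ)/def2-SVP. The bond order of O3-C7 at the transition state, 0.21, is smaller than that of C6-C2, 0.30. C6-C2 stands at 30% of its change in bond order at the transition state, and O3-C7 stands at 24% of its change in bond order. The bonds of the old framework stand as follows: C6-N1 with a bond order of 2.03, C2-C7 with a bond order of 1.56 and O3-N1 with a bond order of 1.39. Placing it on the path: the transition state is early, and the path has a single stage, with a synchronicity of 0.89 at the transition state.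

Which partner gives electrons? In the computed orbitals, the gap from the HOMO of partner A to the LUMO of partner B at B3LYP-D3(BJ)/def2-SVP, 6.4 eV, is larger than the gap from the HOMO of partner B to the LUMO of partner A at B3LYP-D3(BJ)/def2-SVP, 4.8 eV.

Now the energies. Unless something else is named, an energy here is an electronic energy at B3LYP-D3(BJ)/def2-TZVP on geometries from B3LYP-D3(BJ)/def2-SVP in the gas phase and a barrier is counted from the complex of the two partners. What does it cost to bend each partner into shape? The electronic distortion energy of partner B at B3LYP-D3(BJ)/def2-SVP in the gas phase, 6.9 kcal/mol, is smaller than that of partner A, 20.0 kcal/mol. Set against that bending, the calculation has an electronic interaction energy of -17.5 kcal/mol between the two distorted partners at the transition state at B3LYP-D3(BJ)/def2-SVP in the gas phase.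

How high is the barrier? The step has an 18.6 kcal/mol barrier above the complex of the two partners, in electronic energy at B3LYP-D3(BJ)/def2-TZVP//B3LYP-D3(BJ)/def2-SVP in the gas phase. And where does it end? In the calculation the step closes with a reaction energy that comes to -34.5 kcal/mol between the minima at the two ends of the path, in electronic energy at B3LYP-D3(BJ)/def2-TZVP//B3LYP-D3(BJ)/def2-SVP in the gas phase. With the geometries unchanged, a better level, ωB97M-V/def2-TZVP, gives this step a reaction energy of -46.1 kcal/mol.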